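In `N#CC[C:9]1=[CH:6][CH:2]=[CH:3][C@@H:1]1[SiH3:8]>>N#CC[C:9]1=[CH:1][C@@H:3]([SiH3:8])[CH:2]=[CH:6]1`, Si8-C1 has to break and Si8-C3 has to form. As drawn, from left to right, this step is a [1,5]-sigmatropic shift of a silyl group around a cyclopentadiene ring. The silyl group starts on C1 and ends on C3, and the cyanomethyl group stays on C9. Around the ring, C1-C9 rises to a double bond, C2-C6 rises to a double bond, C3-C2 drops to a single bond and C6-C9 drops to a single bond.

What has to be known about this step? How high is the saddle point between these two structures, and what exactly is meant when one number is called the barrier? Which kind of energy does that number use, and where does its count begin? Any number needs its terms fixed first: barriers are counted from the reactant at its lowest located minimum; unless something else is named they are given in electronic energy, in the gas phase, at ωB97M-V/def2-TZVP//B3LYP-D3(BJ)/def2-SVP. On those terms the calculation gives a 13.0 kcal/mol barrier in electronic energy above the reactant at its lowest located minimum at ωB97M-V/def2-TZVP//B3LYP-D3(BJ)/def2-SVP in the gas phase.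

A sceptic asks next what happens once the vibrations of the molecule are counted. The zero-point energy comes in at this point, and the step faces a 12.7 kcal/mol barrier in electronic energy with zero-point energy above the reactant at its lowest located minimum at ωB97M-V/def2-TZVP//B3LYP-D3(BJ)/def2-SVP in the gas phase. Going from electronic energy to electronic energy with zero-point energy at B3LYP-D3(BJ)/def2-SVP in the gas phase moves the barrier, counted from the reactant at its lowest located minimum, by 0.3 kcal/mol, which counts as about the same.

Enthalpy is the next kind to pin down. The enthalpy of activation is the difference in enthalpy between the saddle point and the reactant. For this step the calculation arrives at a 12.3 kcal/mol barrier in enthalpy above the reactant at its lowest located minimum at ωB97M-V/def2-TZVP//B3LYP-D3(BJ)/def2-SVP in the gas phase. Going from electronic energy to enthalpy at B3LYP-D3(BJ)/def2-SVP in the gas phase moves the barrier, counted from the reactant at its lowest located minimum, by 0.7 kcal/mol, which counts as about the same.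

Free energy is the next kind to test, and in the harmonic treatment the step shows a 12.9 kcal/mol barrier in free energy (harmonic, 1 atm) above the reactant at its lowest located minimum at ωB97M-V/def2-TZVP//B3LYP-D3(BJ)/def2-SVP in the gas phase. What has to be known about the low modes? Handled after Grimme, they bring a 13.1 kcal/mol barrier in free energy (low modes after Grimme, 1 atm) above the reactant at its lowest located minimum at ωB97M-V/def2-TZVP//B3LYP-D3(BJ)/def2-SVP in the gas phase. And does the standard state enter? With the harmonic treatment the step comes to a 12.9 kcal/mol barrier in free energy (harmonic, 1 M) above the reactant at its lowest located minimum at ωB97M-V/def2-TZVP//B3LYP-D3(BJ)/def2-SVP in the gas phase. With the low modes after Grimme it faces a 13.1 kcal/mol barrier in free energy (low modes after Grimme, 1 M) above the reactant at its lowest located minimum at ωB97M-V/def2-TZVP//B3LYP-D3(BJ)/def2-SVP in the gas phase.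

From where, then, is the count taken? One molecule enters this step, and so far the zero has been its lowest minimum. The minimum at the reactant end of the path is a starting point of its own, and from it the calculation counts an 11.8 kcal/mol barrier in electronic energy above the minimum at the reactant end of the path at ωB97M-V/def2-TZVP//B3LYP-D3(BJ)/def2-SVP in the gas phase.

Where does the step lead? The path has a reaction energy in electronic energy between the minima at the two ends of the path at B3LYP-D3(BJ)/def2-SVP in the gas phase that comes to -0.3 kcal/mol. It also has a reaction energy in electronic energy between the minima at the two ends of the path at ωB97M-V/def2-TZVP//B3LYP-D3(BJ)/def2-SVP in the gas phase that comes to -1.0 kcal/mol.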